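Bonds have to be made and broken between the labelled atoms of `C=N[C:9](=[O:2])[CH:4](O)[C:1](=C)C>>C=N[C:9]1([C:1](=C)C)[O:2][CH:4]1O`. C9-C1 forms, C4-O2 forms and C4-C1 breaks. The class of this step gathers steps that start from one molecule, drawn from two public data sets and recomputed alike, in each of which, as here, a carbon-carbon bond forms, a carbon-oxygen bond forms, a carbon-carbon bond breaks and a carbon-oxygen double bond becomes a single bond. Membership goes by the changing bonds and by which of them share an atom, not by what else the molecule bears; the largest member has 10 non-hydrogen atoms.

The reactant is a single open-chain molecule with no ring and three double bonds: the carbonyl bond C9-O2, a carbon-nitrogen double bond and an alkene at C1. C9 is the carbonyl carbon; besides O2 it is bonded to a nitrogen, and that nitrogen carries a methylene end through the carbon-nitrogen double bond. The other neighbour of C9 is C4, a carbon bearing one hydrogen and a hydroxyl group. C4 also holds C1, an alkene carbon with a methyl group and a methylene end of its own.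

In the step, C1 passes from C4 to C9: C4-C1 breaks and C9-C1 forms. O2 takes the place of C1 at C4: C4-O2 forms, and C9-O2 drops to a single bond. The product holds a new three-membered ring of C9, O2 and C4. C9 now carries four single bonds, to O2, C4, C1 and the nitrogen, and C4 now bears O2, C9, the hydroxyl group and its hydrogen.

On geometries from B3LYP-D3(BJ)/def2-SVP throughout: electronic energies in the gas phase, with barriers from the minimum at the reactant end of the path. This step's barrier reads 68.3 kcal/mol at B3LYP-D3(BJ)/def2-SVP and 67.9 kcal/mol at ωB97M-V/def2-TZVP, a move by -0.4 kcal/mol. In its class, 119 steps computed alike, the same change comes to -0.3 kcal/mol in the median and to between -3.0 kcal/mol and +3.2 kcal/mol in eight of ten: this step lies inside that span. A small median move, -0.3 kcal/mol: the allowance is what to mind; for a next step of this class computed alike, add the class's median to its barrier at B3LYP-D3(BJ)/def2-SVP and allow 3.5 kcal/mol either way for the barrier at ωB97M-V/def2-TZVP: in the class itself that held for eight of ten or more of the steps. With nothing added this step's barriers at B3LYP-D3(BJ)/def2-SVP and at ωB97M-V/def2-TZVP lie 0.4 kcal/mol apart; the class's median added gives a sum of 68.0 kcal/mol, 0.1 kcal/mol away: within the allowance. This step is one of the 119 steps counted.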